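A: Take the drawing, `CO[Si](OC)(OC)[C:4]([O:6][CH2:7][CH:2]=[CH2:1])=[CH2:3]>>CO[Si](OC)(OC)[C:4](=[O:6])[CH2:3][CH2:1][CH:2]=[CH2:7]`. The trimethoxysilyl group sits on C4, which also carries O6 and is double-bonded to the methylene end C3. O6 leads on to the methylene C7, then to C2, whose double bond runs to the methylene end C1.

B: And on the right-hand side?

A: C4 keeps the silyl group and now holds O6 as a carbonyl oxygen. C3 is joined to C1, and C7 stands as the new alkene end. So C3-C1 forms and O6-C7 breaks. C4-O6 rises to a double bond, and so does C7-C2, while C3-C4 and C2-C1 each drop to a single bond.

B: What class is that?

A: As drawn, from left to right, this step is a Claisen-type [3,3]-sigmatropic rearrangement of an allyl vinyl or allyl aryl ether, sulfide or amine. At the transition state the reacting atoms form a ring of six atoms, a boat.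

B: What would one expect from the structures?

A: The forecaster reasoned that swapping a carbon-oxygen single bond and a carbon-carbon double bond for a carbon-oxygen double bond and a carbon-carbon single bond should be strongly favourable. The forecaster argued that the silyl group on C4 would leave that balance largely intact.

B: And the barrier through the boat?

A: The forecaster reasoned that a boat would pay a penalty against a chair because its two three-atom fragments should eclipse. The forecaster expected silicon on C4 to lower the barrier a little, but it reasoned that the boat penalty would outweigh this. The forecaster concluded that the boat barrier should be a chair barrier plus that penalty.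

B: Then let us count. On what footing?

A: What follows is electronic energy at ωB97M-V/def2-TZVP on geometries from B3LYP-D3(BJ)/def2-SVP in the gas phase, with each barrier counted from the reactant at its lowest located minimum, wherever nothing else is named.

B: How high is it?

A: The calculation arrives at a 39.0 kcal/mol barrier in electronic energy above the reactant at its lowest located minimum at ωB97M-V/def2-TZVP//B3LYP-D3(BJ)/def2-SVP in the gas phase. On that height, the blind forecast of 35.0 kcal/mol for the barrier in electronic energy above the reactant at its lowest located minimum at ωB97M-V/def2-TZVP//B3LYP-D3(BJ)/def2-SVP in the gas phase lies 4.0 kcal/mol under the calculated value.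

B: Is there a second starting point?

A: The path has its own reactant end, and the climb from there is a 37.6 kcal/mol barrier in electronic energy above the minimum at the reactant end of the path at ωB97M-V/def2-TZVP//B3LYP-D3(BJ)/def2-SVP in the gas phase.

B: Keep the geometries and change the level?

A: The barrier in electronic energy above the reactant at its lowest located minimum in the gas phase, always with the saddle point and the minima on both sides as optimised at B3LYP-D3(BJ)/def2-SVP, comes to 32.0 kcal/mol at B3LYP-D3(BJ)/def2-SVP, 35.8 kcal/mol at PBE0-D3(BJ)/def2-SVP, 34.9 kcal/mol at PBE0-D3(BJ)/def2-TZVP, 37.1 kcal/mol at ωB97X-D/6-311+G(d,p) and 39.0 kcal/mol at ωB97M-V/def2-TZVP.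

B: Set against the geometry's own level?

A: Here, in electronic energy in the gas phase, the change from B3LYP-D3(BJ)/def2-SVP to PBE0-D3(BJ)/def2-SVP//B3LYP-D3(BJ)/def2-SVP raises the barrier, counted from the reactant at its lowest located minimum, by 3.8 kcal/mol. Next, in electronic energy in the gas phase, the change from B3LYP-D3(BJ)/def2-SVP to PBE0-D3(BJ)/def2-TZVP//B3LYP-D3(BJ)/def2-SVP raises the barrier, counted from the reactant at its lowest located minimum, by 2.9 kcal/mol. Then, in electronic energy in the gas phase, the change from B3LYP-D3(BJ)/def2-SVP to ωB97X-D/6-311+G(d,p)//B3LYP-D3(BJ)/def2-SVP raises the barrier, counted from the reactant at its lowest located minimum, by 5.1 kcal/mol.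

B: What does a continuum around the molecule do?

A: To begin with, going from the gas phase to a conductor-like polarizable continuum model of acetonitrile at B3LYP-D3(BJ)/def2-SVP, in electronic energy, moves the barrier, counted from the reactant at its lowest located minimum, by 0.9 kcal/mol: the two values count as about the same. Next, going from the gas phase to the SMD (solvation model based on density) continuum model of acetonitrile at B3LYP-D3(BJ)/def2-SVP, in electronic energy, moves the barrier, counted from the reactant at its lowest located minimum, by 0.8 kcal/mol: the two values count as about the same.

B: And the remaining two models?

A: Here, going from the gas phase to a conductor-like polarizable continuum model of toluene at B3LYP-D3(BJ)/def2-SVP, in electronic energy, moves the barrier, counted from the reactant at its lowest located minimum, by 0.5 kcal/mol: the two values count as about the same. Then, going from the gas phase to the SMD (solvation model based on density) continuum model of toluene at B3LYP-D3(BJ)/def2-SVP, in electronic energy, moves the barrier, counted from the reactant at its lowest located minimum, by 0.6 kcal/mol: the two values count as about the same.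

B: Where does the step lead?

A: The step ends with a reaction energy of -16.0 kcal/mol in electronic energy between the minima at the two ends of the path at ωB97M-V/def2-TZVP//B3LYP-D3(BJ)/def2-SVP in the gas phase. Beside it stands a reaction energy of -16.5 kcal/mol in electronic energy between the minima at the two ends of the path at B3LYP-D3(BJ)/def2-SVP in the gas phase. Next comes a reaction energy of -14.5 kcal/mol in electronic energy between the reactant and the product, each at its lowest located minimum at ωB97M-V/def2-TZVP//B3LYP-D3(BJ)/def2-SVP in the gas phase. The blind forecast of -19.0 kcal/mol for the reaction energy in electronic energy between the reactant and the product, each at its lowest located minimum at ωB97M-V/def2-TZVP//B3LYP-D3(BJ)/def2-SVP in the gas phase lies 4.5 kcal/mol under the calculated value.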